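In `COC(=O)C[C:9]#[N+:2][S-:6].c1csc([CH:4]=[CH2:1])c1>>COC(=O)C[C:9]1=[N:2][S:6][C@@H:4](c2cccs2)[CH2:1]1` the bonds to be made are C9-C1 and S6-C4. C9-N2 drops to a double bond and C1-C4 drops to a single bond, and each of these two pairs of atoms stays joined. As drawn, from left to right, this step is a 1,3-dipolar cycloaddition of a nitrile sulfide to an alkene.

What does the nitrile sulfide `COC(=O)C[C:9]#[N+:2][S-:6]` bring? It brings a chain of three reacting atoms, C9, N2 and S6. C9 is triply bonded to N2, N2 bears a formal positive charge, and S6, at the end of the chain, bears a formal negative charge. Beyond the chain, C9 carries a methylene group, and that methylene carries a methyl ester.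

What does the alkene `[CH2:1]=[CH:4]c1cccs1` bring? It brings two reacting atoms, C1 and C4, joined by a double bond. C1 is a methylene end with two hydrogens. C4 bears one hydrogen and a thiophene ring, attached through the ring carbon next to the ring sulfur.

Which atom meets which? The two ends of the chain each take one alkene carbon: C9 bonds to the methylene end C1, and S6 bonds to C4, the carbon with the thiophene ring. N2, in the middle of the chain, gains no new partner.

What is new in the product `COC(=O)C[C:9]1=[N:2][S:6][C@@H:4](c2cccs2)[CH2:1]1`? The two new bonds close a five-membered ring of C9, N2, S6, C4 and C1, and the formal charges are gone. C9 and N2 now share the one double bond of that ring. C4 now bears S6, and it is a stereocentre, drawn as a single configuration.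

Both barriers are electronic energies in the gas phase, counted from the complex of the two partners, on geometries from B3LYP-D3(BJ)/def2-SVP. Counted from the separated molecules this step's barrier at B3LYP-D3(BJ)/def2-SVP is 0.0 kcal/mol: the two first bind to a complex 13.0 kcal/mol below them, and it is from that complex that the climb to the saddle point starts; so the barriers here count from it. The depth of the complex is no sharp number here: in a double-zeta basis close partners borrow each other's basis functions, and that lowers both the complex and the transition state by a few kcal/mol against the separated molecules.

The barrier of this step: 13.0 kcal/mol at B3LYP-D3(BJ)/def2-SVP; 13.2 kcal/mol at B3LYP-D3(BJ)/def2-TZVP; the move, +0.2 kcal/mol. Eight of ten of the 667 steps of its class computed alike show a move between +0.1 kcal/mol and +1.1 kcal/mol, with a median of +0.7 kcal/mol: this step lies inside that span. For a next step of this class computed alike: add the class's median to the barrier at B3LYP-D3(BJ)/def2-SVP and allow for 0.6 kcal/mol: in eight of ten or more of these steps the sum lay that near the barrier at B3LYP-D3(BJ)/def2-TZVP. For this step the sum is 13.7 kcal/mol and the barrier at B3LYP-D3(BJ)/def2-TZVP 13.2 kcal/mol: 0.5 kcal/mol apart, within the allowance; with nothing added the two barriers lie 0.2 kcal/mol apart; this step is itself among the 667 steps counted.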